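Notes to self, starting at the reactant end with every bond still as drawn. The two partners are `[CH-:6]=[NH2+:3]` and `[H]/N=C(\N)[CH:2]([O:8]C)[NH2:5]`. In the small one, C6 carries the formal negative charge and N3 the positive one, and the two are drawn with a double bond between them. In the other one, C2 is a carbon with four different neighbours: a hydrogen, the amidine carbon, the methoxy oxygen O8 and the amino nitrogen N5, which holds H5.

The products are `[H]/N=C(N)/[CH:2]=[N:5]\[H]` and `C[O:8][CH2:6][NH2:3]`. Reading across: C6 ends up bonded to both the former H5 and O8, so the methoxy group and one hydrogen both move onto the same carbon. Bookkeeping of the bonds: C6-H5 forms, C6-O8 forms, H5-N5 breaks, O8-C2 breaks. C2-N5 rises to a double bond, and C6-N3 drops to a single bond. At the transition state five of the six named atoms make a ring, namely C6, H5, N5, C2 and O8; N3 hangs outside it.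

Questions to carry along the path. Where in the bond-changing stretch does the transition state lie? How high is it? Does the hydrogen leave N5 and arrive at C6 in one motion, or are these separate events? What do the four bonds look like at either end?

Conventions, stated once: by bond order is meant the Wiberg bond order in the IAO basis, and energies are given in electronic energy at B3LYP-D3(BJ)/def2-SVP in the gas phase, unless something else is named, and a barrier is counted from the complex of the two partners.

Start of the stretch. The things to look at are how close C6 already stands to H5 and to O8, and what the two old bonds on the big partner still hold. In the calculation, 1% into the stretch of the path in which the bonds change, the electronic energy at B3LYP-D3(BJ)/def2-SVP in the gas phase stands at 4.2 kcal/mol above the complex of the two partners; C6-H5 is 1.96 Å long (bond order 0.11), C6-O8 is 2.40 Å long (0.09), H5-N5 is 1.04 Å long (0.81), O8-C2 is 1.47 Å long (0.85).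

Next thing to locate is the top. Along the computed path the transition state lies at 37% of the stretch of the path in which the bonds change. The climb to it comes out as a barrier of 18.3 kcal/mol in electronic energy above the complex of the two partners at B3LYP-D3(BJ)/def2-SVP in the gas phase. A single-point energy on the same geometry gives a barrier of 25.1 kcal/mol in electronic energy above the complex of the two partners at ωB97M-V/def2-TZVP//B3LYP-D3(BJ)/def2-SVP in the gas phase.

Now the hydrogen question. H5 sits between N5 and C6, and its two bonds are the pair to compare. The bond-order curves say that along the path H5-N5 and C6-H5 change together. As for the overall form, the path has a single stage.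

For the two bonds at O8 I only keep their own markers, each for itself. O8-C2 reaches half of its change at 44% of the stretch of the path in which the bonds change. C6-O8 reaches half of its change at 50% of that stretch.

Product end. Look at C6 with its two new neighbours, and at what remains between the imine fragment and the groups it gave away: 100% into the stretch of the path in which the bonds change, the electronic energy at B3LYP-D3(BJ)/def2-SVP in the gas phase stands at 27.0 kcal/mol below the complex of the two partners; C6-H5 is 1.10 Å long (bond order 0.89), C6-O8 is 1.47 Å long (0.87), H5-N5 is 1.99 Å long (0.05), O8-C2 is 2.30 Å long (0.07).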